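Take the step as drawn, and look at what sits on and next to the reacting atoms: `N#C[C:2]1=[CH:1][C@@H:7]2[C:11](c3ccccc3)=[CH:9][C@H:8]1[CH2:3][CH2:6]2>>N#C[c:2]1[cH:8][cH:9][c:11](-c2ccccc2)[cH:7][cH:1]1.[CH2:6]=[CH2:3]`. The step drawn here, read from left to right, is a retro-Diels-Alder loss of an alkene from a bicyclooctadiene to an arene. What do you find around the two bonds that go? C8 and C7 are the bridgeheads, each with one hydrogen, and C3 and C6 are the two methylene carbons of the saturated bridge that joins them. And next to the bridgeheads? C8 is bonded to C2, which carries the cyano group, and C7 is bonded to C11, which carries the phenyl group. C2 has its double bond to C1, and C11 has its double bond to C9; C1 and C9 each bear one hydrogen. Which bonds change? Two bonds break, C8-C3 and C7-C6, and none forms. C6-C3 rises to a double bond, and those two carbons leave as ethene. What becomes of the other six carbons? C2, C8, C9, C11, C7 and C1 make up the new ring. C8-C9, C8-C2, C7-C1 and C7-C11, drawn single in the reactant, gain double-bond character, and C1-C2 and C9-C11, drawn double in the reactant, become ring bonds of the arene. The product is a biphenyl, with C2 and C11 para to each other on that ring.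

One level serves throughout, B3LYP-D3(BJ)/def2-SVP, and the energies are electronic; no structure was relaxed in a solvent model: each such model acts on the gas-phase geometries as they are; a barrier is counted from the reactant at its lowest located minimum. This step's barrier is 30.0 kcal/mol in the gas phase and 29.6 kcal/mol in a conductor-like polarizable continuum model of acetonitrile, a shift of -0.4 kcal/mol with the change of medium. Taking the 158 counted steps of the class together, the shifts centre on a median of -0.7 kcal/mol, with eight of ten inside -1.2 kcal/mol to -0.1 kcal/mol; this step belongs to those counted and lies within that span. Where a further step of this class comes in, its barrier in the gas phase less 0.7 kcal/mol stands for the one in the conductor-like model of acetonitrile, plus or minus 0.6 kcal/mol, the span's greatest distance from the median; what the margin covers is the shift's spread among the counted steps, not a model's error; at 0.6 kcal/mol the margin is over half of the median's 0.7 kcal/mol: the rule says which way the barrier shifts rather than how far. This step's barrier by the rule is 30.0 kcal/mol less 0.7 kcal/mol, which is 29.3 kcal/mol; computed in the conductor-like model of acetonitrile, the barrier is 29.6 kcal/mol; the gap, 0.3 kcal/mol, lies inside the margin; had nothing been taken off, 0.4 kcal/mol would lie between the two.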